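What could the forecaster see, and what was hidden from it? It saw two drawn molecules, the list of bonds that change, and the question; it saw no energy, no length and no bond order from the calculation. To fix the names, partner A is `[O-:5][N+:7]#[C:9]C1CC1`, which bears O5, N7 and C9, and partner B is `[CH2:6]=[C:3](C)F`, which bears C3 and C6. In partner A the oxygen O5 carries the formal negative charge and N7 the positive one, and a cyclopropyl ring stands on C9. In partner B the carbon C3 carries a methyl group and a fluorine, while C6 is a methylene end. C9-C3 forms and O5-C6 forms, so a ring of five atoms closes in the product `C[C@@]1(F)CON=C1C1CC1`.

From these structures the forecaster reasoned, mistakenly, that the dipole carbon is the more nucleophilic end of partner A (in a nitrile oxide that end is the oxygen), and it thought that the oxygen end would trail. The carbon-carbon contact was therefore expected to be the tighter of the two at the saddle point. The forecaster judged the attack on the substituted carbon to be the harder direction, which should push the barrier above that of a simple terminal alkene. The forecaster assumed that counting from a preformed complex would keep the barrier down. Both forming distances were expected to stay clearly above their final values, and the forecaster concluded that the transition state would be central.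

What has to be known first is the geometry of the saddle point. Its nature is vouched for by a single imaginary frequency of 464i cm-1. The optimised structure has C9-C3 measuring 2.17 Å at the transition state. The forecast of 2.20 Å for C9-C3 was 0.03 Å too long, which counts as a hit. The other contact appears as O5-C6 measuring 2.28 Å. On the oxygen side, the forecast of 2.42 Å for O5-C6 was 0.14 Å too long, which counts as a hit.

A length says where the atoms stand; how far has the bonding come? That question needs a definition: bond orders are Wiberg bond orders in the IAO basis and charges are IAO charges, at B3LYP-D3(BJ)/def2-SVP. On that scale C9-C3 has made 32% of its change in bond order at the transition state, and O5-C6 has made 27% of its change in bond order. Averaged, the two forming bonds have made 30% of their change in bond order on average. As to the place of the saddle point on the path, the blind forecast that the transition state would be central does not hold: the transition state is early.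

How high is the climb, and from where is it counted? For the energies, the level is ωB97M-V/def2-TZVP//B3LYP-D3(BJ)/def2-SVP in the gas phase and the energies are given in free energy (harmonic, 1 atm), unless something else is named; a barrier is counted from the complex of the two partners. What does reaching this geometry cost each molecule? Here the electronic distortion energy of partner B at B3LYP-D3(BJ)/def2-SVP in the gas phase, 8.0 kcal/mol, is smaller than that of partner A, 21.2 kcal/mol. Against that cost stands an electronic interaction energy of -15.1 kcal/mol between the two distorted partners at the transition state at B3LYP-D3(BJ)/def2-SVP in the gas phase. The far end of the path is reached with a reaction energy in free energy (harmonic, 1 atm) between the minima at the two ends of the path at ωB97M-V/def2-TZVP//B3LYP-D3(BJ)/def2-SVP in the gas phase that comes to -36.3 kcal/mol. The climb itself comes out as a barrier in free energy (harmonic, 1 atm) above the complex of the two partners at ωB97M-V/def2-TZVP//B3LYP-D3(BJ)/def2-SVP in the gas phase that comes to 25.6 kcal/mol. The blind forecast of 16.0 kcal/mol for the barrier in free energy (harmonic, 1 atm) above the complex of the two partners at ωB97M-V/def2-TZVP//B3LYP-D3(BJ)/def2-SVP in the gas phase was 9.6 kcal/mol too low.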